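`COC(=O)Oc1ccc[n:9]c1.C[C:1](=[O:6])[O:8][OH:7]`

Study notes, for later use. Reading the drawing first: N9 has two ring carbons as neighbours, each carrying a hydrogen, and one of those carbons is bonded in turn to the ring carbon that bears the carbonate oxygen. On the other partner, O7 is the end oxygen of a peroxy unit, bonded to O8 and H7, while O8 is attached to the carbonyl carbon C1, which also carries O6 and a methyl group. The step as drawn is `COC(=O)Oc1ccc[n:9]c1.C[C:1](=[O:6])[O:8][OH:7]>>COC(=O)Oc1ccc[n+:9]([O-:7])c1.C[C:1]([OH:6])=[O:8]`. The step drawn here, read from left to right, is an oxidation of a pyridine at nitrogen to its N-oxide by a peracid.

On the left stand two molecules. One is a six-membered aromatic ring of five carbons and one nitrogen, with a methyl carbonate group attached through its ring-bound oxygen. The other is peracetic acid. On the right stand the oxide of that pyridine and acetic acid. Two bonds are new on the product side, N9-O7 and H7-O6. Two are gone, O7-H7 and O7-O8. O7 passes from O8 to N9, and H7 passes from O7 to O6. In the product, O7 is bonded to N9 alone and bears a formal minus charge, and N9 bears a formal plus charge, with three bonded neighbours. At C1 the two oxygens trade roles: O8-C1 rises to a double bond, and C1-O6 drops to a single bond. O6 is the hydroxyl oxygen of the acetic acid.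

Reaction energies are differences between the separate, relaxed molecules of the two sides; the geometries come from B3LYP-D3(BJ)/def2-SVP and stay the same at both levels; electronic energies in the gas phase are used throughout. At B3LYP-D3(BJ)/def2-SVP this step's reaction energy is -24.6 kcal/mol; at ωB97M-V/def2-TZVP it is -20.2 kcal/mol; the shift is +4.4 kcal/mol. For this class (58 counted steps), the same change of level shifts the reaction energy by +4.1 kcal/mol in the median, by +3.8 kcal/mol to +5.0 kcal/mol in eight of ten; among those counted, this step lies inside that span. Given a further step of the class, the class's rule gives its reaction energy at ωB97M-V/def2-TZVP as the one at B3LYP-D3(BJ)/def2-SVP plus 4.1 kcal/mol, usually to within 0.9 kcal/mol (how far the span above reaches from its median); what the margin covers is the shift's spread among the counted steps, not the error of either level. This step by the rule: -24.6 kcal/mol plus 4.1 kcal/mol comes to -20.5 kcal/mol, against -20.2 kcal/mol at ωB97M-V/def2-TZVP, 0.3 kcal/mol away, inside the margin.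

How often such an estimate holds was counted on some computed cases of the class; for further cases it may hold less often.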